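`CCC[C:8]1=[CH:5][CH:6]=[CH:3][C:7](C)(C)[S:1]1`

Two methyl groups sit on C7, the saturated ring carbon bonded to S1, and a propyl group sits on C8, the ring carbon on the other side of S1. The six-membered ring runs from S1 through C8, C5, C6, C3 and C7 back to S1, and C5, C6 and C3 each carry one hydrogen. Drawn double in the ring are C5-C8 and C3-C6. The step as drawn is `CCC[C:8]1=[CH:5][CH:6]=[CH:3][C:7](C)(C)[S:1]1>>CCC[C:8](/[CH:5]=[CH:6]\[CH:3]=[C:7](C)C)=[S:1]`. The step drawn here, read from left to right, is a six-electron ring opening of a 2H-thiopyran, in which the bond from sulfur to the saturated ring carbon breaks, to an open-chain thiocarbonyl compound with a cis middle double bond.

S1-C7 breaks. S1-C8 rises to a double bond. C7-C3 and C6-C5 each rise to a double bond, and C5-C8 and C3-C6 each drop to a single bond. That leaves sulfur doubly bonded to C8 at one end of the chain and C7, still bearing both methyl groups, doubly bonded to C3 at the other end.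

From these structures the forecaster reasoned that the breaking of S1-C7 and the shift of the double bonds would happen together. One concerted event with a single transition state was expected, and so one stage should appear on the path. The forecaster thought the π part of a carbon-sulfur double bond would be weak compared with a carbon-sulfur single bond, so the open thiocarbonyl compound should lie above the ring. An opening that costs energy should have a transition state resembling the product, with S1-C7 already long and S1-C8 substantially shortened. That would place the transition state late. For the barrier, the forecaster argued that a weak carbon-sulfur single bond would help the opening, and that the energy cost of the opening would keep the climb from being small.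

Unless something else is named, an energy here is an electronic energy at B3LYP-D3(BJ)/def2-SVP in the gas phase and a barrier is counted from the minimum at the reactant end of the path. By bond order is meant the Wiberg bond order in the IAO basis, by charge the IAO charge. The bond to follow along the path is S1-C7, and once 3% of the stretch of the path in which the bonds change lies behind, the electronic energy at B3LYP-D3(BJ)/def2-SVP in the gas phase has come to 6.8 kcal/mol above the minimum at the reactant end of the path; S1-C7 measures 1.99 Å (bond order 0.89). Where does the transition state lie? 71% of the stretch of the path in which the bonds change lies before the transition state. At that point S1-C7 is again the bond to read, and once 71% of the stretch of the path in which the bonds change lies behind, the electronic energy at B3LYP-D3(BJ)/def2-SVP in the gas phase has come to 23.5 kcal/mol above the minimum at the reactant end of the path; S1-C7 measures 2.64 Å (bond order 0.28). From the point at 71% of that stretch the energy has 6.0 kcal/mol yet to fall to the minimum at the product end of the path. The step carries a reaction energy of 17.5 kcal/mol between the minima at the two ends of the path, in electronic energy at B3LYP-D3(BJ)/def2-SVP in the gas phase.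

How high is the climb? The calculation gives a barrier that comes to 31.6 kcal/mol above the minimum at the reactant end of the path, in electronic energy at ωB97M-V/def2-TZVP//B3LYP-D3(BJ)/def2-SVP in the gas phase. The path followed so far shows a barrier that comes to 23.5 kcal/mol above the minimum at the reactant end of the path, in electronic energy at B3LYP-D3(BJ)/def2-SVP in the gas phase. The blind forecast of 24.0 kcal/mol for the barrier in electronic energy above the minimum at the reactant end of the path at B3LYP-D3(BJ)/def2-SVP in the gas phase lies 0.5 kcal/mol over the calculated value and counts as a hit. As for the position of the saddle point, the blind forecast that the transition state would be late holds: judged by how far the bond change has come at the transition state, 73% (under 40% early, over 60% late), the transition state is late; the per cent of the stretch says where it lies on the way, which is another measure. The blind forecast that the path would run in one stage holds: the path has a single stage.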